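`C[C@@H:3]1[C:4](=O)[CH:9]=[C:1]1c1cccnc1`

Reading this as someone who makes molecules, I start with what hangs on the ring. The reactant is a four-membered carbon ring with a ketone in it. C4 is the carbonyl carbon. C3, its neighbour on one side, carries a methyl group and a hydrogen. C9, its neighbour on the other side, carries one hydrogen and is double-bonded to C1. C1 closes the ring back to C3 and carries a pyridyl ring. The step as drawn is `C[C@@H:3]1[C:4](=O)[CH:9]=[C:1]1c1cccnc1>>C/[CH:3]=[C:1](\c1cccnc1)[CH:9]=[C:4]=O`. As drawn, from left to right, this step is an electrocyclic ring opening of a cyclobutenone to a vinylketene.

The drawing tells us which bonds are involved. C4-C3 breaks, and it is the one bond drawn as breaking. C1-C3 rises to a double bond, C4-C9 rises to a double bond, and C9-C1 drops to a single bond. On the right, C4 keeps its oxygen and is the middle carbon of the ketene, while C1 keeps the pyridyl ring and C3 keeps the methyl group.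

From the structures alone, the forecaster reasoned that the carbonyl oxygen would make this opening easier than that of a plain cyclobutene. It expected the methyl group to turn outward and lower the barrier a little. The pyridyl ring should add a small stabilization at the transition state. One would then expect a barrier somewhat below that of a bare cyclobutene opening. The forecaster reasoned that bond breaking and the shift of the pi bonds would run in concert with a balanced energy change, and that the transition state should lie near the midpoint. It expected the path to pass smoothly through a single transition state, with no intermediate on the way.

Now to the calculation. What follows is electronic energy at B3LYP-D3(BJ)/def2-SVP in the gas phase wherever nothing else is named, with each barrier counted from the minimum at the reactant end of the path. Bond orders are Wiberg bond orders in the IAO basis. Start with C4-C3, the bond that breaks: at 5% of the stretch of the path in which the bonds change the electronic energy at B3LYP-D3(BJ)/def2-SVP in the gas phase is 11.4 kcal/mol above the minimum at the reactant end of the path, with C4-C3 at 1.67 Å (bond order 0.85).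

Where does the transition state lie? The transition state comes at 53% of the stretch of the path in which the bonds change. The blind forecast that the transition state would be central holds: judged by how far the bond change has come at the transition state, 56% (under 40% early, over 60% late), the transition state is central; the per cent of the stretch says where it lies on the way, which is another measure.

How high is the climb? The calculation gives a barrier of 27.8 kcal/mol in electronic energy above the minimum at the reactant end of the path at ωB97M-V/def2-TZVP//B3LYP-D3(BJ)/def2-SVP in the gas phase. For the path itself the figure is a barrier of 25.0 kcal/mol in electronic energy above the minimum at the reactant end of the path at B3LYP-D3(BJ)/def2-SVP in the gas phase. The blind forecast of 29.0 kcal/mol for the barrier in electronic energy above the minimum at the reactant end of the path at B3LYP-D3(BJ)/def2-SVP in the gas phase came out 4.0 kcal/mol too high.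

And the shape of the whole path? The blind forecast that the path would run in one stage holds: the path runs in one stage.

Now look at C4-C3 once more, on the far side of the top: at 76% of the stretch of the path in which the bonds change the electronic energy at B3LYP-D3(BJ)/def2-SVP in the gas phase is 19.9 kcal/mol above the minimum at the reactant end of the path, with C4-C3 at 2.31 Å (bond order 0.18). The point at 76% of that stretch is not the path's end: its energy stands 18.2 kcal/mol above the minimum at the product end of the path. The calculation finds a reaction energy in electronic energy between the minima at the two ends of the path at B3LYP-D3(BJ)/def2-SVP in the gas phase that comes to 1.7 kcal/mol.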